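`COC(OC)/[C:8](=[N:1]\C)[O:6][c:5]1ccccc1`

C5-N1 is the bond that forms and C5-O6 is the bond that breaks, in this reaction: `COC(OC)/[C:8](=[N:1]\C)[O:6][c:5]1ccccc1>>COC(OC)[C:8]([N:1](C)[c:5]1ccccc1)=[O:6]`. As drawn, from left to right, this step is a Chapman rearrangement.

The starting material is an aryl imidate, and its centre is C8. That carbon has three partners: N1 through a double bond, O6 through a single bond, and a dimethoxymethyl group, which is an acetal carbon with one hydrogen and two methoxy groups on it. N1 has one further substituent, a methyl group. O6 is the bridge between C8 and the phenyl ring, and C5 is the ring carbon attached to it. Four atoms carry the whole change: C5, O6, C8 and N1. In the starting material they make an open chain, with C5 bonded to O6, O6 to C8 and C8 to N1, and none of the four has a hydrogen on it. The two ends of that chain, C5 and N1, are the atoms that join. The acetal carbon, its methoxy groups and the methyl group on nitrogen stay attached as drawn, and the phenyl ring stays intact, so the phenyl group is the part that changes partner, from oxygen to nitrogen.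

C5-O6 breaks and C5-N1 forms. In the same step, O6-C8 rises to a double bond and C8-N1 drops to a single bond. What is new in the product is a tertiary amide: a carbonyl at C8, and N1 carrying the methyl group, the phenyl ring and that carbonyl carbon, `COC(OC)C(=O)N(C)c1ccccc1`.

Counted from the reactant at its lowest located minimum; in this class one molecule passes through the saddle point; all at B3LYP-D3(BJ)/def2-SVP in the gas phase, the geometries and harmonic frequencies too. Zero-point energy is what a molecule's vibrations keep at absolute zero; a barrier takes in its change from starting point to saddle point. The barrier goes from 41.1 kcal/mol in electronic energy to 39.6 kcal/mol with zero-point energy: by -1.5 kcal/mol. Four in five of 127 counted reactions of the class show a correction from -1.9 kcal/mol to -1.4 kcal/mol, median -1.7 kcal/mol. For a further reaction of the class: its electronic barrier less 1.7 kcal/mol, margin 0.3 kcal/mol: enough in at least four of five counted reactions. What the median correction gives here, 39.4 kcal/mol, misses the computed 39.6 kcal/mol by 0.2 kcal/mol: inside the margin.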